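Here is the drawing, and I start with the groups that sit on the ring: `COC(=O)[C:10]1=[C:1](c2ccccc2Cl)[N:8](C)[C:2](=[O:5])[C:6]1=[O:9]>>COC(=O)[C:10](/[C:1](c1ccccc1Cl)=[N:8]/C)=[C:6]=[O:9].[C-:2]#[O+:5]`.

As drawn, from left to right, this step is a loss of carbon monoxide from a pyrrole-2,3-dione to an imidoylketene.

The reactant, `COC(=O)[C:10]1=[C:1](c2ccccc2Cl)[N:8](C)[C:2](=[O:5])[C:6]1=[O:9]`, is a five-membered ring of four carbons and one nitrogen. The ring nitrogen, N8, carries a methyl group. Its neighbour C1 carries an ortho-chlorophenyl group, and C10, at the other end of the ring double bond C10-C1, carries a methyl ester. C2 and C6 stand side by side in the ring as two carbonyl carbons, C2 with O5 and C6 with O9.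

Two bonds break, N8-C2 and C2-C6, and both belong to C2. No new bond joins two atoms that were apart in the reactant. C2 leaves the ring with O5 as the small product, `[C-:2]#[O+:5]`, a two-atom molecule with a formal minus charge on C2 and a formal plus charge on O5. C2-O5 rises to a triple bond.

The other product, `C/[N:8]=[C:1](/[C:10](=[C:6]=[O:9])C(=O)OC)c1ccccc1Cl`, is an open chain, in which the ring is gone. N8-C1 rises to a double bond. C10-C1 drops to a single bond. C6-C10 rises to a double bond. C6 then has two double bonds, one to C10 and one to O9: this is the ketene unit, with the methyl ester on its C10 end.

Both reaction energies are taken between the separate, relaxed molecules of the two sides, the reactant side's energy being taken off the product side's; in this class one molecule becomes two; the level is B3LYP-D3(BJ)/def2-SVP in the gas phase, for geometries and harmonic frequencies too; 298.15 K, every species an ideal gas at 1 atm.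

In electronic energy the reaction energy is 39.5 kcal/mol, in free energy 23.1 kcal/mol: this step's correction comes to -16.4 kcal/mol.

-13.3 kcal/mol is the entropy term by itself: splitting one molecule into two trades vibration for translation and rotation; the rest of the correction, -3.1 kcal/mol, is zero-point energy and thermal enthalpy.

Leaving the class aside and counting all 8,144 computed steps in which one molecule becomes two, none larger than 24 non-hydrogen atoms, the corrections centre on a median of -15.1 kcal/mol, with four in five between -17.1 kcal/mol and -13.3 kcal/mol; where no class is known, take 15.1 kcal/mol off the electronic reaction energy and keep a margin of 2.0 kcal/mol. The margin is too narrow for some kinds of splitting, though, which take off about 18 kcal/mol.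

Among 226 counted steps of this class the median correction is -16.5 kcal/mol; -17.0 kcal/mol to -15.8 kcal/mol holds four in five; this step's own correction lies inside that range.

For a further step of the class: take 16.5 kcal/mol off its electronic reaction energy to obtain the one in free energy; margin 0.7 kcal/mol (how far that range reaches from its median); such a margin covers the correction alone and says nothing of how accurate either reaction energy is.

Worked on this step, the rule by the count of molecules gives 24.4 kcal/mol; computed: 23.1 kcal/mol; 1.3 kcal/mol apart, inside the count's margin of 2.0 kcal/mol.

With the class's median instead, 39.5 kcal/mol less 16.5 kcal/mol makes 23.0 kcal/mol, 0.1 kcal/mol away from the computed 23.1 kcal/mol, inside the class's margin of 0.7 kcal/mol; here the class's rule comes nearer. B3LYP-D3(BJ)/def2-SVP puts this step's electronic reaction energy too high: on the same geometries ωB97M-V/def2-TZVP gives +28.9 kcal/mol.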